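Question: for the addition of `[CH2:6]=[CH:8]C` to `COC(=O)[C:9](C#N)=[N+:7]=[N-:4]`, follow the changing bonds along the computed path and say where the transition state lies and how high the barrier is.

Answer. Two bonds have to be made: C9-C6 forms and N4-C8 forms. No bond of the drawn structures is broken outright. The labelled equation is `COC(=O)[C:9](C#N)=[N+:7]=[N-:4].C[CH:8]=[CH2:6]>>COC(=O)[C@@:9]1(C#N)[N:7]=[N:4][C@H:8](C)[CH2:6]1`. In the diazo compound `COC(=O)[C:9](C#N)=[N+:7]=[N-:4]`, C9 carries the ester group and the cyano group and is joined to N7, which in turn is joined to the terminal N4. In the alkene `C[CH:8]=[CH2:6]`, C8 carries the methyl group and C6 is the methylene end. C6-C8 drops to a single bond, and C9-N7 drops to a single bond as well. The product `COC(=O)[C@:9]1(C#N)[CH2:6][C@@H:8](C)[N:4]=[N:7]1` is a ring of five atoms, in which N7 and N4 are joined by a double bond. At the saddle point the reacting atoms C9, N7, N4, C8 and C6 likewise form a ring of five atoms, with the ester carbonyl group s-cis to the reacting C9-N7 double bond.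

Three things are open. Where on the path does the transition state lie? How do the two new bonds stand relative to each other there? How high is the barrier?

Two conventions are needed for what comes next. As for the energies, energies are given in electronic energy at B3LYP-D3(BJ)/def2-SVP in the gas phase, unless something else is named, and a barrier is counted from the complex of the two partners. As for the bonds, the bond orders are of Wiberg's kind, in the IAO basis.

The place to look at in the molecule is the pair of gaps that close the ring, one between C9 and the methylene end, the other between N4 and the carbon with the methyl group. At the top of the profile the calculation finds that at 42% of the stretch of the path in which the bonds change the electronic energy at B3LYP-D3(BJ)/def2-SVP in the gas phase is 21.4 kcal/mol above the complex of the two partners, with C9-C6 at 2.25 Å (bond order 0.34), N4-C8 at 2.11 Å (0.38). For the location on the path, judged by how far the bond changes have come, the transition state is early. On the relation of the two new bonds, N4-C8 and C9-C6 are about equally far along at the transition state. For the course as a whole, along the path the bonds change in one stage.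

Beyond the top, the same two distances and their bond orders are the things to watch, along with the energy relative to the complex. On the product side of the profile, at 73% of the stretch of the path in which the bonds change the electronic energy at B3LYP-D3(BJ)/def2-SVP in the gas phase is 9.1 kcal/mol above the complex of the two partners, with C9-C6 at 1.91 Å (bond order 0.74), N4-C8 at 1.82 Å (0.74).

What remains is the height of the barrier. The optimised saddle point gives a barrier in electronic energy above the complex of the two partners at B3LYP-D3(BJ)/def2-SVP in the gas phase that comes to 21.4 kcal/mol. On the same geometries, the second level of theory yields a barrier in electronic energy above the complex of the two partners at ωB97M-V/def2-TZVP//B3LYP-D3(BJ)/def2-SVP in the gas phase that comes to 24.7 kcal/mol.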